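Reading the groups off `N[C:1](N)([OH:9])[C:8](O)(O)[NH2:7]>>N[C:1](N)([NH2:7])[C:8](O)(O)[OH:9]`: C1 bears two amino groups and the hydroxyl oxygen O9, C8 bears two hydroxyl groups and the amino nitrogen N7, and C1 and C8 are bonded to each other. A carbon-nitrogen bond forms, a carbon-oxygen bond forms, a carbon-nitrogen bond breaks and a carbon-oxygen bond breaks: this pattern the step shares with the other members of its class, steps that start from one molecule, all from two public data sets, all recomputed at one level. In the steps of one class the same bonds change and the same ones share an atom; the members have at most 9 non-hydrogen atoms. Note for later: the reactant is one neutral, open-chain molecule of two carbons, three amino groups and three hydroxyl groups, with single bonds throughout. Each carbon has four bonds, none of them to hydrogen; every hydrogen sits on a nitrogen or an oxygen. The step hands one group across in each direction. N7 changes carbon: C8-N7 breaks and C1-N7 forms. O9 changes carbon the opposite way: C1-O9 breaks and C8-O9 forms. At the saddle point the reacting atoms C1, O9, C8 and N7 form a ring of four atoms. The product `N[C:1](N)([NH2:7])[C:8](O)(O)[OH:9]` is an isomer of the reactant with the two new bonds in place: C1 now bears three amino groups and C8 three hydroxyl groups. In this class one molecule passes through the saddle point; level, geometries and harmonic frequencies: B3LYP-D3(BJ)/def2-SVP, gas phase; both barriers count from the minimum at the reactant end of the path. No vibration is ever at rest; what all of them keep at absolute zero is the zero-point energy, and its change enters the barrier. A correction of -4.4 kcal/mol leads from this step's barrier of 83.6 kcal/mol in electronic energy to 79.2 kcal/mol with zero-point energy. 104 steps of the class are counted: their median correction is -4.0 kcal/mol, and four of five run from -4.6 kcal/mol to -2.8 kcal/mol; this step's correction lies inside that range. To estimate a further step of this class, take 4.0 kcal/mol off its electronic barrier and expect to be within 1.2 kcal/mol, as for at least four in five counted steps. Checked on this step itself: 79.6 kcal/mol from the rule, 79.2 kcal/mol from the calculation, a distance of 0.4 kcal/mol, inside the margin.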